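Question: for `[O:1]=[CH2:3].CC(C)[N:4]([NH2:8])[CH3:2]>>[OH:1][CH2:3][CH3:2].[H]/[N:8]=[N:4]/C(C)C`, which bonds change, how far has each come at the saddle point, and how high is the barrier?

Read the structures as drawn. In `[O:1]=[CH2:3]` the carbon C3 bears two hydrogens and is doubly bonded to O1. In `CC(C)[N:4]([NH2:8])[CH3:2]` the nitrogen N4 bears an isopropyl group, the methyl carbon C2 and the amino nitrogen N8, and H8 is one of the hydrogens on N8. The products are `[OH:1][CH2:3][CH3:2]` and `[H]/[N:8]=[N:4]/C(C)C`. Two bonds form and two break. C3-C2 forms and O1-H8 forms. N4-C2 breaks and N8-H8 breaks. Between the drawn pictures, N4-N8 rises to a double bond and C3-O1 drops to a single bond. The reacting atoms O1, C3, C2, N4, N8 and H8 form a ring of six atoms at the transition state.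

The forecaster reasoned that the methyl transfer would govern the barrier. It reasoned that a saturated carbon shifting between two centres should cost more than a shifting hydrogen, because that carbon would have to keep some bonding to both partners. The forecaster thought the isopropyl group on N4 would weaken the nitrogen-carbon bond somewhat, but it thought that this could not remove the penalty of the carbon transfer. A costly climb was therefore expected. For the geometry, the forecaster pictured the nitrogen-methyl bond as strongly stretched, while it pictured the hydrogen closer to N8 than to O1. By share of bond order lost, the nitrogen-carbon bond was expected to have moved further than the nitrogen-hydrogen bond.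

The RGD1 data set gives the saddle point and the energies: electronic energies at B3LYP-D3/TZVP in the gas phase, each side as the set optimised it, each molecule on its own. Ours, on the set's geometries, are the bond orders (Wiberg, IAO basis) and the IAO charges, at B3LYP-D3(BJ)/def2-SVP. The set assigned the saddle point to this reaction with a trained classifier, and it reports no path followed from it at a DFT level.

The optimised saddle point has 2.21 Å for C3-C2 and 1.59 Å for O1-H8 and 2.41 Å for N4-C2 and 1.06 Å for N8-H8 at the transition state. For the breaking bond to the methyl group, the forecast of 2.05 Å for N4-C2 is 0.36 Å shorter than the calculated value. The forecast of 1.20 Å for N8-H8 is 0.14 Å longer than the calculated value and counts as a hit.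

How far has each bond come? On the two breaking bonds: N4-C2 has made 65% of its change in bond order, and N8-H8 has made 20% of its change in bond order. Among the forming bonds, C3-C2 has made 43% of its change in bond order, and O1-H8 has made 16% of its change in bond order. The blind forecast that N4-C2 would be further along than N8-H8 at the transition state holds: N4-C2 is further along than N8-H8 at the transition state. Over all four, the four forming and breaking bonds have made 36% of their change in bond order on average at the transition state, and the transition state is early.

How high is the climb? The calculation finds a 60.0 kcal/mol barrier above the separate reactants. As to that height, the blind forecast of 42.0 kcal/mol for the barrier lies 18.0 kcal/mol under the calculated value. Comparing the two sides yields a reaction energy that comes to -4.6 kcal/mol. The way back faces a 64.6 kcal/mol reverse barrier above the separate products.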